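I start from the drawing: `C[c:11]1[n:5][n:1][cH:4][n:3][n:8]1.CCO[C:2]#[CH:10]>>CCO[C:2]1=[CH:10][C@:11]2(C)[N:5]=[N:1][C@H:4]1[N:3]=[N:8]2`. The first molecule is a six-membered ring of four nitrogens and two carbons. C11 carries a methyl group, and its ring neighbours are N5 and N8. C4 carries a hydrogen, and its ring neighbours are N1 and N3. N5 is bonded to N1, and N8 is bonded to N3. Between C11 and C4 stand two nitrogens on each side of the ring. The other molecule is a chain with a triple bond between C2 and C10. C2 carries the ethoxy group through its oxygen. C10 carries a hydrogen.

Now I read the right side. C10 is bonded to C11, the carbon with the methyl group. C2 is bonded to C4, the carbon with the hydrogen. So two bonds form, C11-C10 and C4-C2, and C2 and C10 become a bridge of two carbons across the ring. The drawn product has a double bond between C2 and C10. It has double bonds at N5-N1 and N8-N3 as well. C11 and C4 each carry four single bonds there.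

As drawn, from left to right, this step is a Diels-Alder reaction of an azine with an alkyne.

Numbers come next, so I fix their footing. Here the level is B3LYP-D3(BJ)/def2-SVP in the gas phase, energies are told in electronic energy and a barrier is measured from the complex of the two partners, save where something else is named. The charges are IAO charges and the bond orders are of Wiberg's kind, in the IAO basis.

Where on the path does the transition state lie? The transition state is reached at 39% of the stretch of the path in which the bonds change. How high is it? The climb there comes out as a barrier of 21.2 kcal/mol in electronic energy above the complex of the two partners at B3LYP-D3(BJ)/def2-SVP in the gas phase. Beside that stands a barrier of 24.2 kcal/mol in electronic energy above the complex of the two partners at ωB97M-V/def2-TZVP//B3LYP-D3(BJ)/def2-SVP in the gas phase.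

How far have the two forming bonds come at the transition state? The two forming bonds have made 30% of their change in bond order at the transition state, on average: by that measure (under 40% early, over 60% late) it is early; where it lies on the way, in per cent of the stretch, is another measure. Along the path the bonds change in one stage.

I stay with C11 and C4 and the two carbons joining them, C10 and C2. In the calculation, the point at 49% of the stretch of the path in which the bonds change has an electronic energy at B3LYP-D3(BJ)/def2-SVP in the gas phase of 19.4 kcal/mol above the complex of the two partners, with 1.94 Å for C11-C10 (bond order 0.55), 2.24 Å for C4-C2 (0.32). I check C11-C10 and C4-C2 once more. The point at 99% of that stretch has an energy of -28.9 kcal/mol, with 1.55 Å for C11-C10 (bond order 0.99), 1.60 Å for C4-C2 (0.92).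

From the point at 99% of that stretch the energy has 9.4 kcal/mol yet to fall to the minimum at the product end of the path. The calculation gives a reaction energy that comes to -38.3 kcal/mol in electronic energy between the minima at the two ends of the path at B3LYP-D3(BJ)/def2-SVP in the gas phase.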